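Problem. An enamine and an amidine combine into one molecule: `C[C:9](N)=[CH2:6].[H]/[N:4]=[C:8](/N)[CH3:7]>>C[C:9](N)([NH:4][C:8](N)=[CH2:7])[CH3:6]`. What follows is electronic energy at B3LYP-D3/TZVP in the gas phase wherever nothing else is named, with each barrier counted from the separate reactants, each as the data set optimised it on its own. The RGD1 data set reports no path followed from this saddle point at a DFT level; it assigned the saddle point to this reaction with a trained classifier; the energies, at B3LYP-D3/TZVP, are the set's own, and the bond orders and charges are ours, at B3LYP-D3(BJ)/def2-SVP on the set's geometries. How high is the barrier, and which of the two new bonds, C6-H7 or C9-N4, is further along at the transition state?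

Solution. Begin with the drawn structures. In `C[C:9](N)=[CH2:6]` the carbon C9 carries a methyl group and an amino group and is double-bonded to the methylene carbon C6. In `[H]/[N:4]=[C:8](/N)[CH3:7]` the imine nitrogen N4 is double-bonded to C8, which carries an amino group and the methyl carbon C7, and H7 is one of the hydrogens on C7. In the product `C[C:9](N)([NH:4][C:8](N)=[CH2:7])[CH3:6]` N4 is bonded to C9, and the former H7 is found on C6, which is now a methyl carbon.

That fixes the list of bonds. C6-H7 forms and C9-N4 forms, while C7-H7 breaks. C9-C6 drops to a single bond, N4-C8 drops to a single bond, and C8-C7 rises to a double bond. Counting round the reacting atoms gives C9, C6, H7, C7, C8 and N4, so the transition state is a ring of six atoms, with the hydrogen handed from one carbon to the other at one side and nitrogen meeting carbon at the opposite side.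

What do the three forming and breaking contacts look like at the saddle point? The calculation gives lengths of 1.24 Å for C6-H7 and 2.53 Å for C9-N4 and 1.66 Å for C7-H7 at the transition state.

How do those distances translate into bonding? A word on terms: by bond order is meant the Wiberg bond order in the IAO basis, by charge the IAO charge, at B3LYP-D3(BJ)/def2-SVP on the data set's geometries. On the two new bonds, the bond order of C6-H7 at the transition state, 0.63, is larger than that of C9-N4, 0.19. Expressed as a share of each bond's change, C6-H7 has made 66% of its change in bond order at the transition state, and C9-N4 has made 20% of its change in bond order. That answers the second part of the problem: C6-H7 is further along than C9-N4 at the transition state. For the breaking bond the calculation finds that C7-H7 has made 72% of its change in bond order at the transition state.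

Where does the charge sit on the two atoms that are to join? The calculation puts -0.59 e on N4 and 0.23 e on C9.

Where does the saddle point stand between the two sides as a whole? Here on average the three forming and breaking bonds stand at 53% of their change in bond order, and the transition state is central.

Now the height of the climb. The calculation gives a barrier in electronic energy at B3LYP-D3/TZVP in the gas phase (above the separate reactants, each as the data set optimised it on its own) that comes to 34.5 kcal/mol. What does the addition return? The calculation gives a reaction energy in electronic energy at B3LYP-D3/TZVP in the gas phase (between the molecules of the two sides, each as the data set optimised it on its own) that comes to -3.7 kcal/mol. For the way back, the calculation gives a reverse barrier of 38.2 kcal/mol in electronic energy at B3LYP-D3/TZVP in the gas phase (above the product as the data set optimised it on its own).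

Answer: a barrier of 34.5 kcal/mol in electronic energy at B3LYP-D3/TZVP in the gas phase (above the separate reactants, each as the data set optimised it on its own); C6-H7 further along than C9-N4 at the transition state.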